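Study notes on one step, starting from the drawing of the lactone, `O=[C:9]1[CH2:7][C@@:1](c2ccccc2)(c2ccoc2)[O:4]1`. C1 carries a phenyl group and a furan ring, and the furan is bound through a ring carbon that has no bond to the furan oxygen. C1 also bears O4 and C7, making four different substituents, and the drawing gives it a defined configuration. C7 is a methylene carbon lying between C1 and C9. C9 is the carbonyl carbon, with its exocyclic oxygen, and it is bonded to O4. The ring of the lactone has four atoms. The product side has two molecules: the ketene `O=[C:9]=[CH2:7]` and the ketone `c1ccc([C:1](c2ccoc2)=[O:4])cc1`. The step drawn here, read from left to right, is a [2+2] cycloreversion of a beta-lactone to a ketene and a carbonyl compound. Going from left to right, C7-C1 breaks and O4-C9 breaks. That divides the ring into two fragments, with C7 and C9 in one and C1 and O4 in the other. C7-C9 rises to a double bond, and C1-O4 rises to a double bond. Each of these double bonds joins a pair of atoms already bonded in the ring, and the product side has no link between atoms that were unbonded in the lactone. In the ketone, C1 has three neighbours: O4, the phenyl group and the furan ring. The drawing of the ketone marks no configuration at C1. In the ketene, C9 has two double bonds, one to C7 and one to its oxygen, and C7 is the terminal carbon with two hydrogens.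

The energies are electronic, in the gas phase; by reaction energy is meant the difference between the separate, relaxed molecules of the two sides; both levels are run on one set of geometries, from B3LYP-D3(BJ)/def2-SVP. This step's reaction energy reads 23.4 kcal/mol at M06-2X/def2-TZVP and 25.6 kcal/mol at ωB97M-V/def2-TZVP; the shift is +2.2 kcal/mol. Among the 167 steps counted for this class, the median shift is +1.6 kcal/mol and eight of ten fall between +1.0 kcal/mol and +2.1 kcal/mol; among those counted, this step lies over that span. For a further step in this class, add 1.6 kcal/mol to the value at M06-2X/def2-TZVP, and the result estimates that step's reaction energy at ωB97M-V/def2-TZVP, with a margin of 0.6 kcal/mol, that span's farthest reach from its median; such a margin covers the move from one level to the other and says nothing of the error left at the second. For this step the rule yields 23.4 kcal/mol plus 1.6 kcal/mol, that is 25.0 kcal/mol; at ωB97M-V/def2-TZVP the calculation gives 25.6 kcal/mol; the two values lie 0.6 kcal/mol apart, inside the margin; a step beyond the span's end nearer the median can still lie inside the margin, which is the span's longer side.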